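Start with what sits on the reacting atoms in `FC(F)(F)[C:3]#[N+:9][S-:7].C[C:8](c1cccs1)=[O:2]>>C[C@:8]1(c2cccs2)[C:3](C(F)(F)F)=[N:9][S:7][O:2]1`. Partner A is `FC(F)(F)[C:3]#[N+:9][S-:7]`, which bears C3, S7 and N9, and partner B is `C[C:8](=[O:2])c1cccs1`, which bears O2 and C8. C3 carries the trifluoromethyl group and is triple-bonded to N9, which bears the formal positive charge. S7 hangs on N9 and bears the formal negative charge. On the ketone, C8 carries a methyl group and the thiophene ring, and O2 is doubly bonded to it.

Now the drawing of the product, `C[C@@:8]1(c2cccs2)[O:2][S:7][N:9]=[C:3]1C(F)(F)F`. It is a five-membered ring. Two bonds have to form, C3-C8 and S7-O2. As drawn, C8-O2 drops to a single bond and C3-N9 drops to a double bond. C8 ends up with four single bonds: to the methyl group, the thiophene ring, O2 and C3. C3 keeps its trifluoromethyl group.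

As drawn, from left to right, this step is a 1,3-dipolar cycloaddition of a nitrile sulfide to a carbonyl group. This way round is one of two ways in which these two partners could add; calculation alone does not settle which way such partners take in an experiment.

A chemist planning this wants some plain answers. Does the change pass through one stage or two? What does the transition state look like, and where does it lie between the two ends? How high is the climb, and where does the step finish?

Along the path the bonds change in one stage. The optimised transition state has C3-C8 at 2.01 Å and S7-O2 at 2.33 Å at the transition state. For scale, the ring at the other end of the path has C3-C8 at 1.55 Å at the product end of the path and S7-O2 at 1.71 Å.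

Distances alone leave open how much bonding is there. The charges are IAO charges and the bond orders are of Wiberg's kind, in the IAO basis, at B3LYP-D3(BJ)/def2-SVP. How far has each new bond come? C3-C8 stands at 47% of its change in bond order at the transition state, and S7-O2 stands at 36% of its change in bond order. In raw figures, the bond order of S7-O2 at the transition state, 0.31, is smaller than that of C3-C8, 0.44. In the same structure the two old multiple bonds show C3-N9 with a bond order of 1.98 at the transition state and C8-O2 with a bond order of 1.43. On average the two forming bonds stand at 42% of their change in bond order, and the transition state is central.

Do the orbitals pick out one direction for the electrons to flow? The gap from the HOMO of partner A to the LUMO of partner B at B3LYP-D3(BJ)/def2-SVP, 5.1 eV, and the gap from the HOMO of partner B to the LUMO of partner A at B3LYP-D3(BJ)/def2-SVP, 5.2 eV, are about the same. And what happens to the charges on the atoms that join up? The sulfur end starts with a charge of 0.00 e on S7 at the reactant end of the path and then has a charge of 0.34 e on S7 at the transition state. The carbonyl carbon starts with a charge of 0.37 e on C8 at the reactant end of the path and then has a charge of 0.28 e on C8 at the transition state.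

That leaves the question any bench chemist asks of a new ring closure: what does it cost? Energies are given in free energy (harmonic, 1 atm) at ωB97X-D/def2-TZVP//B3LYP-D3(BJ)/def2-SVP in the gas phase and a barrier is counted from the separated molecules, unless something else is named. The calculation gives a barrier of 35.9 kcal/mol at ωB97X-D/def2-TZVP//B3LYP-D3(BJ)/def2-SVP in the gas phase, in free energy (harmonic, 1 atm), above the separated molecules. Where the step finishes, the computed result is a -4.2 kcal/mol reaction energy at ωB97X-D/def2-TZVP//B3LYP-D3(BJ)/def2-SVP in the gas phase, in free energy (harmonic, 1 atm), between the separate, relaxed molecules of the two sides. For steps of this kind the more reliable ωB97M-V/def2-TZVP puts the reaction energy about 5 kcal/mol lower than ωB97X-D/def2-TZVP does, which would make it about -9 kcal/mol in free energy for this step. On the same geometries ωB97M-V/def2-TZVP puts this step's barrier 4.3 kcal/mol lower than ωB97X-D/def2-TZVP does, though there ωB97M-V is not clearly the better level.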